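Start with what the forecaster could see, and what not. It had the two drawn molecules, the list of bonds that change, the method and the question. It had no number from the calculation. You are in the same position for the next few minutes, so look at the drawings with me.

To fix the names, partner A is `CC(=O)[C:8]#[N+:4][O-:7]`, which bears N4, O7 and C8, and partner B is `[CH2:9]=[CH:1]C(=O)NC`, which bears C1 and C9. In partner A the three labelled atoms stand in a row, C8 joined to N4 and N4 to O7, with a formal positive charge on N4 and a formal negative one on O7. An acetyl group hangs on C8. In partner B the double bond joins C1, which carries the methylamide group, to the methylene end C9. What has to happen? C8-C9 forms and O7-C1 forms, and the product `CNC(=O)[C@H]1CC(C(C)=O)=NO1` holds a ring of five atoms. The triple bond of partner A is drawn as a double bond in the product, and the double bond of partner B as a single one.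

Now the forecast. The forecaster reasoned that no bond is cut outright, so a single saddle point with both new bonds partly made should be enough. It reasoned that C9 is the open, unsubstituted end of the alkene, so the new carbon-carbon contact should be the shorter of the two. The contact from oxygen to the carbon with the amide group was expected to be the longer one. For the height of the barrier, the forecaster argued that both molecules carry a carbonyl group and that neither should push electrons strongly toward the other. It expected a middling electronic cost from that. The forecaster thought that joining two free molecules into one would add an entropic price on top. Finally, it reasoned that the new bonds would still be long at the saddle point, so the transition state should lie early on the path.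

That is the whole of the reasoning. What does the calculation say about the geometry? At the saddle point the reacting atoms form a ring of five atoms, and as to the course of the reaction, the path has a single stage. The optimised structure has a C8-C9 distance of 2.17 Å at the transition state. On this carbon-carbon contact, the forecast of 2.18 Å for C8-C9 was 0.01 Å too long, which counts as a hit. For scale, the finished ring shows a C8-C9 distance of 1.51 Å at the product end of the path. And the oxygen end? There the computed structure shows an O7-C1 distance of 2.42 Å at the transition state. The forecast of 2.42 Å for O7-C1 was exactly right, which counts as a hit. The same contact ends as an O7-C1 distance of 1.45 Å at the product end of the path.

How high is the climb? You need the convention before the number: what follows is free energy (low modes after Grimme, 1 atm) at B3LYP-D3(BJ)/def2-TZVP on geometries from B3LYP-D3(BJ)/def2-SVP in the gas phase wherever nothing else is named, with each barrier counted from the separated molecules. The calculation finds a barrier of 22.0 kcal/mol in free energy (low modes after Grimme, 1 atm) above the separated molecules at B3LYP-D3(BJ)/def2-TZVP//B3LYP-D3(BJ)/def2-SVP in the gas phase. Concerning that height, the blind forecast of 23.0 kcal/mol for the barrier in free energy (low modes after Grimme, 1 atm) above the separated molecules at B3LYP-D3(BJ)/def2-TZVP//B3LYP-D3(BJ)/def2-SVP in the gas phase was 1.0 kcal/mol too high, which counts as a hit. Beyond the saddle point the ring closes with a -26.6 kcal/mol reaction energy in free energy (low modes after Grimme, 1 atm) between the separate, relaxed molecules of the two sides at B3LYP-D3(BJ)/def2-TZVP//B3LYP-D3(BJ)/def2-SVP in the gas phase.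

One question is left: how far have the bonds come at the top? A word on the measure: the bond orders are of Wiberg's kind, in the IAO basis and the charges are IAO charges, at B3LYP-D3(BJ)/def2-SVP. Bond by bond, C8-C9 stands at 31% of its change in bond order at the transition state, and O7-C1 stands at 19% of its change in bond order. For the pair, the two forming bonds have made 25% of their change in bond order on average. The old multiple bonds can be read in the same way, with a C8-N4 bond order of 2.04 and a C9-C1 bond order of 1.64. Where on the path does that put the saddle point? As to its position, the blind forecast that the transition state would be early holds: this is an early transition state. For steps of this kind the more reliable ωB97M-V/def2-TZVP puts the reaction energy about 12 kcal/mol lower than B3LYP-D3(BJ)/def2-TZVP does, which would make it about -39 kcal/mol in free energy for this step.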